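In `CC(=O)[CH:6]=[N+:9]=[N-:5].CC/[CH:4]=[CH:1]/C>>CC[C@@H:4]1[C@@H:6](C(C)=O)[N:9]=[N:5][C@H:1]1C`, which bonds have to be made and broken, and how far along its path does the saddle point of this step lie?

Start with the bonds. Two new bonds form, C6-C4 and N5-C1, and no bond breaks as drawn. C6-N9 drops to a single bond, and C4-C1 drops to a single bond. N9-N5 is drawn as a double bond on both sides of the arrow.

The step drawn here, read from left to right, is a 1,3-dipolar cycloaddition of a diazo compound to an alkene.

Now take the two molecules one at a time. The diazo compound `CC(=O)[CH:6]=[N+:9]=[N-:5]` offers a chain of three reacting atoms: C6, N9 and N5. C6 is the carbon end of that chain. It carries one hydrogen and an acetyl group, and the carbonyl carbon of that group is bonded directly to C6. N9 is the central atom, with a formal positive charge. N5 is the terminal nitrogen, with a formal negative charge.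

The alkene `CC/[CH:4]=[CH:1]/C` offers two reacting atoms, C4 and C1, joined by a double bond that is drawn trans. Each of these carbons carries one hydrogen. C4 bears an ethyl group and C1 bears a methyl group.

The new bonds settle which end goes where. C6 is joined to C4, so the carbon with the acetyl group becomes the neighbour of the carbon with the ethyl group. N5 is joined to C1, so the terminal nitrogen becomes the neighbour of the carbon with the methyl group.

The product `CC[C@@H:4]1[C@@H:6](C(C)=O)[N:9]=[N:5][C@H:1]1C` is a ring of five atoms, and reading round it gives C4, C6, N9, N5 and C1. It holds two adjacent nitrogens and three carbons. Each of those carbons keeps one hydrogen and its own group: ethyl on C4, acetyl on C6, methyl on C1. All three are drawn as stereocentres, and the drawing of the product carries no formal charges.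

At the saddle point, C6, N9, N5, C1 and C4 form a ring of five atoms. From that point a path was followed down to both ends, and each forming bond can be placed on it.

At B3LYP-D3(BJ)/def2-SVP in the gas phase: electronic energies, counted from the complex of the two partners; a bond's progress is the share made of its change in Wiberg bond order between the path's two ends.

This step's barrier is 22.3 kcal/mol and its reaction energy -21.2 kcal/mol.

The saddle point in numbers: C6-C4 2.23 Å (bond order 0.35) and N5-C1 2.19 Å (bond order 0.34).

The 657 steps of its class, computed alike, have a median of 34% for how far the two forming bonds have come at the saddle point, and eight of ten lie between 27% and 39%; here it is 35% on the mean: this step lies inside that span.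

Up to a reaction energy of -23.3 kcal/mol, their median, these steps make up the more downhill half, with saddle points at a median of 32%; the other half at 37%: in this class the bonds have come less far at the saddle points of the more downhill steps; this step is of the less downhill half.

Three classes, computed alike and ordered by their median reaction energies, each with that median and, behind it, the median of how far the bonds have come at its saddle points: a 1,3-dipolar cycloaddition of a nitrone to an alkyne, 223 steps: -43.3 kcal/mol, 31%; this step's class, 657 steps: -23.3 kcal/mol, 34%; a 1,3-dipolar cycloaddition of nitrous oxide to an alkene, 71 steps: +0.9 kcal/mol, 42%.

In this step's class the bonds have come within 7 points of the class's median in eight of ten or more of the steps: so much to allow for on a next step of the class; less far the more downhill that next step is. For steps of this kind the more reliable ωB97M-V/def2-TZVP puts the reaction energy about 8 kcal/mol lower than B3LYP-D3(BJ)/def2-SVP does, which would make it about -29 kcal/mol for this step. At ωB97M-V/def2-TZVP the median reaction energy for this step's class would be about -31 kcal/mol in place of -23.3 kcal/mol. At ωB97M-V/def2-TZVP the median reaction energy for the 1,3-dipolar cycloaddition of nitrous oxide to an alkene would be about -5 kcal/mol in place of +0.9 kcal/mol, so over half of the steps counted for it are downhill, not uphill.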